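Start with me at the reactant end of the path, before any bond has started to change. You have two separate molecules in front of you, and the step as drawn runs `O=[C:9]=[CH2:7].CC[C:4]#[C:2]N(C)C(C)=O>>CC[C:4]1=[C:2](N(C)C(C)=O)[C:9](=O)[CH2:7]1`. As drawn, from left to right, this step is a [2+2] cycloaddition of a ketene with an alkyne to a cyclobutenone.

What do you see in the left-hand molecule? It has three heavy atoms in a chain. The methylene end is C7, which carries two hydrogens. C7 is double-bonded to C9, and C9 is double-bonded to the oxygen. C9 carries no hydrogen at all.

And the second molecule? Find its carbon-carbon triple bond, which runs between C2 and C4. C4 carries an ethyl group. C2 carries a nitrogen, and that nitrogen has two further substituents, a methyl group and an acetyl group. The acetyl carbon stands two bonds away from C2. So the two ends of the triple bond differ as drawn: carbon on one end, nitrogen on the other.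

Now jump to the other end of the path and read the product. It contains a ring of four carbon atoms.

Which atoms have met? Walk around the ring and you find C7 bonded to C4, and C9 bonded to C2. So two bonds form, C7-C4 and C9-C2. The methylene end of the ketene has joined the carbon with the ethyl group, and the carbon with the oxygen has joined the carbon with the nitrogen.

What happens to the bonds that were already there? No bond breaks outright. C7-C9 drops to a single bond. C2-C4 drops to a double bond, and it stays in the ring of the product.

What do the ring atoms bear in the end? C4 keeps its ethyl group. C2 keeps its nitrogen, with the methyl and acetyl groups still in place. C9 keeps its oxygen as a ring carbonyl, right next to C2. C7 keeps its two hydrogens, and it stands between C9 and C4.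

That gives you the two new bonds to watch along the path. How far have C7-C4 and C9-C2 come at the saddle point?

Counted from the complex of the two partners, the energies are electronic, at B3LYP-D3(BJ)/def2-SVP in the gas phase; how far a bond has come is measured by the share made of its change in Wiberg bond order from end to end of the path. 25.4 kcal/mol is the barrier, -40.2 kcal/mol the reaction energy. At the saddle point C7-C4 measures 2.62 Å (bond order 0.19) and C9-C2 measures 1.77 Å (bond order 0.53). There the two forming bonds have come 36% of their way on the mean; in its class, 39 steps computed alike, the median is 42% and eight of ten lie between 29% and 46%: this step lies inside that span. Up to a reaction energy of -40.0 kcal/mol, their median, these steps make up the more downhill half, with saddle points at a median of 36%; the other half at 45%: in this class the bonds have come less far at the saddle points of the more downhill steps; this step is of the more downhill half. Three classes, computed alike and ordered by their median reaction energies, each with that median and, behind it, the median of how far the bonds have come at its saddle points: this step's class, 39 steps: -40.0 kcal/mol, 42%; a retro-Diels-Alder loss of dinitrogen from a 3,6-dihydropyridazine to a diene, 337 steps: -31.5 kcal/mol, 39%; a loss of dinitrogen from a diazirine to a carbene, 54 steps: +2.2 kcal/mol, 37%. In 0 of every 100 steps of this step's class the bond that stands in C7-C4's place is further along at the saddle point than the one in C9-C2's, in 97 the other way round; in 3 the two are level or no call can be made; in this step C9-C2 is the further along. A next step of this step's class has 13 points to allow for around the class's median: eight of ten or more of its steps keep within that; less far the more downhill that next step is. At the more reliable ωB97M-V/def2-TZVP the median reaction energy for the loss of dinitrogen from a diazirine to a carbene would be about -3 kcal/mol in place of +2.2 kcal/mol, so over half of the steps counted for it are downhill, not uphill.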